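`CCC[CH2:1][S:8][S@@:4](C)=[O:7]`

Notes to self: the ring to keep in view is the ring of five reacting atoms at the saddle point, C1, S8, S4, O7 and H1, and the reaction as drawn is `CCC[CH2:1][S:8][S@@:4](C)=[O:7]>>CCC[CH:1]=[S:8].C[S:4][OH:7]`. As drawn, from left to right, this step is a syn elimination of a thiosulfinate over five centres, giving a thiocarbonyl compound and a sulfenic acid. The reactant is a single molecule, a thiosulfinate, in which S8 links a butyl chain to S4. C1 is the chain's carbon on S8; it bears H1, a second hydrogen and the propyl rest of the chain. S4 is a stereocentre, carrying S8, a methyl group and a double bond to O7. C1-H1 breaks and H1-O7 forms. S8-S4 breaks as well. C1-S8 rises to a double bond, and S4-O7 drops to a single bond. New on the product side are the thiocarbonyl group, with S8 now terminal on C1, and the sulfenic acid, with S4 bearing the methyl group and O7 bearing the former H1. Both barriers start from the reactant at its lowest located minimum; B3LYP-D3(BJ)/def2-SVP is the level of geometries, harmonic frequencies and energies alike; the gas is ideal, 1 atm, 298.15 K; in this class one molecule passes through the saddle point. A free energy of activation holds more than the electronic barrier: the changes in zero-point energy and thermal enthalpy, and the entropy change times minus the temperature. The electronic barrier of this step, 18.0 kcal/mol, becomes 13.0 kcal/mol in free energy: the correction amounts to -5.0 kcal/mol. Taken alone the entropy term amounts to -1.0 kcal/mol; with one molecule, translation is kept and rotation nearly so, and what changes is vibration. The median of the corrections over 96 counted steps of this class is -3.2 kcal/mol; between -4.1 kcal/mol and -2.8 kcal/mol lie four of five; the step told here lies under that range. With only the electronic barrier of a further step in hand: take off 3.2 kcal/mol, keep 0.9 kcal/mol as margin; at least four of five counted steps lay inside. 18.0 kcal/mol less 3.2 kcal/mol leaves 14.8 kcal/mol; computed: 13.0 kcal/mol; the gap, 1.8 kcal/mol, lies outside the margin. A basis as small as def2-SVP describes oxidised sulfur poorly. This step's electronic barrier is better taken from ωB97M-V/def2-TZVP, which on the same geometries gives 27.6 kcal/mol.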